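`c1csc([C:9]#[N+:5][O-:6])c1.C/[CH:3]=[CH:2]/C`

C9-C3 and O6-C2 have to be made, and no bond has to be broken outright, in `c1csc([C:9]#[N+:5][O-:6])c1.C/[CH:3]=[CH:2]/C>>C[C@@H:3]1[C:9](c2cccs2)=[N:5][O:6][C@H:2]1C`. As drawn, from left to right, this step is a 1,3-dipolar cycloaddition of a nitrile oxide to an alkene.

The nitrile oxide `[O-:6][N+:5]#[C:9]c1cccs1` holds a chain of three atoms, C9, N5 and O6, and a sulfur-containing ring of five atoms is attached to C9. As drawn, C9-N5 is a triple bond. The alkene `C/[CH:3]=[CH:2]/C` has a double bond between C3 and C2, with one methyl group and one hydrogen on each of these two atoms.

The product `C[C@@H:2]1[O:6][N:5]=[C:9](c2cccs2)[C@H:3]1C` joins the two ends of that chain to the two ends of C3-C2: C9 is bonded to C3, and O6 to C2. Each of the atoms C9, O6, C3 and C2 has a new neighbour in the drawing. A new ring of five atoms therefore closes, made of C9, N5, O6, C2 and C3, and the sulfur-containing ring stays on C9 with nothing changed in the drawing. C3-C2 drops to a single bond. C9-N5 is drawn as a double bond on the product side. C3 and C2 each keep their methyl group and hydrogen, and both stand as stereocentres in the drawn product.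

The drawing ends here, and the path between these structures needs a calculation. Along that path, unless the sentence names something else, read every energy as electronic energy at B3LYP-D3(BJ)/def2-SVP in the gas phase and every barrier as measured from the complex of the two partners. Also, charges are IAO charges and bond orders are Wiberg bond orders in the IAO basis.

The place to begin is the saddle point of the path. Where does the transition state lie? The transition state comes at 31% of the stretch of the path in which the bonds change. The bonds to look at there are C9-C3 and O6-C2: at 31% of the stretch of the path in which the bonds change, the electronic energy at B3LYP-D3(BJ)/def2-SVP in the gas phase is 16.3 kcal/mol above the complex of the two partners, with C9-C3 at 2.21 Å (bond order 0.29), O6-C2 at 2.35 Å (0.21).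

How far have the bond changes come at that point? Judged by how far the bond changes have come at the transition state, 26% on average (under 40% early, over 60% late), the transition state is early; the per cent of the stretch says where it lies on the way, which is another measure.

The next matter is the height of the saddle point. How high is the barrier? The calculation finds a barrier that comes to 16.3 kcal/mol in electronic energy above the complex of the two partners at B3LYP-D3(BJ)/def2-SVP in the gas phase. Beside it stands a barrier that comes to 18.7 kcal/mol in electronic energy above the complex of the two partners at ωB97M-V/def2-TZVP//B3LYP-D3(BJ)/def2-SVP in the gas phase.

The path runs in one stage. The remaining place to read lies on the product side of the saddle point, at the two new bonds. Where do C9-C3 and O6-C2 stand near the close of the stretch in which the bonds change? At 96% of the stretch of the path in which the bonds change, the electronic energy at B3LYP-D3(BJ)/def2-SVP in the gas phase is 25.9 kcal/mol below the complex of the two partners, with C9-C3 at 1.57 Å (bond order 0.94), O6-C2 at 1.66 Å (0.81). The point at 96% of that stretch is not the path's end: its energy stands 12.1 kcal/mol above the minimum at the product end of the path. The step as a whole comes with a -38.0 kcal/mol reaction energy in electronic energy between the minima at the two ends of the path at B3LYP-D3(BJ)/def2-SVP in the gas phase. With the geometries unchanged, a better level, ωB97M-V/def2-TZVP, gives this step a reaction energy of -47.3 kcal/mol.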